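B: How far have the two new bonds come at the saddle point, and how high is the barrier to it?
A: Begin with the drawing: `C(CCCC#CC#C/C(O)=C\C(C)=O)C[CH:9]=[CH2:3].[C:1](C1CCCCC1)#[N+:8][O-:6]>>[CH2:3]1[C:1](C2CCCCC2)=[N:8][O:6][C@@H:9]1CCCCCC#CC#C/C(O)=C\C(=O)C`
The reaction is a cycloaddition of a nitrile oxide to a terminal alkene.
B: Which bonds have to form, and which atoms carry them?
A: C3-C1 and C9-O6 form. C3 is the terminal methylene carbon of the alkene and C9 its inner carbon; C1 is the carbon of the nitrile oxide and O6 its oxygen. The product holds a new five-membered ring.
B: What happens to the bonds that are there in the reactants?
A: C3-C9 drops to a single bond. C1-N8 is drawn triple in the reactant and double in the product. N8-O6 is drawn single on both sides.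
B: Which groups sit on the reacting atoms?
A: C1 carries the cyclohexyl ring. C9 carries a long chain, and C3 carries hydrogens alone. The chain holds two triple bonds and, at its other end, a ketone and an enol hydroxyl.
B: The alkene has two different ends. Which one meets which atom?
A: As drawn, C3 meets C1 and C9 meets O6, so the oxygen sits on the carbon with the chain in the product, and C9 is a stereocentre there.
B: How long are the new bonds at the transition state, then? The coordinates and energies stem from the neural network potential OrbMol v2. The potential stands in for ωB97M-V/def2-TZVPD. Geometries and energies both include a correction from a small network trained on similar steps at the potential's target DFT level.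
A: The calculation has 2.16 Å for C3-C1 and 2.31 Å for C9-O6 in the transition structure.
B: And in the new ring?
A: The ring has C3-C1 of length 1.50 Å at the end of the path and a C9-O6 distance of 1.45 Å at the path's product end.
B: What bond orders go with those distances at the saddle point?
A: One note: the charges and the Wiberg bond orders were taken from GFN2-xTB. The computed values are C3-C1 with a bond order of 0.27 in the transition structure and C9-O6 with a bond order of 0.18.
B: And C3-C9, C1-N8 and N8-O6?
A: The same structure has C3-C9 with a bond order of 1.70, C1-N8 with a bond order of 2.12 and N8-O6 with a bond order of 1.34.
B: Which partner gives electrons?
A: The substrate has given up electron density at the saddle point, and the cyclohexyl nitrile oxide has taken up electron density at the transition state.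
B: Now the height.
A: Before any energy: barriers are counted from the partners' complex, in gas-phase electronic energy. The climb comes out as a barrier of 22.1 kcal/mol. Only one starting conformer and arrangement of the partners was followed.
B: And the energy of the product?
A: This step has a reaction energy of -39.8 kcal/mol, between the path's two minima.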